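The step under discussion is `C/[C:8](N[C:6](=O)[O:9]N)=[N:7]/N>>C[C@:8]1([N:7](N)[O:9]N)N[C:6]1=O`. On the left, C8 carries a methyl group, a double bond to N7 and a nitrogen that links it to the carbonyl carbon C6. N7 bears an amino group. C6 holds the carbonyl oxygen and O9, and O9 carries an amino group of its own. Reading across the arrow, C6-C8 forms, O9-N7 forms, C6-O9 breaks, and C8-N7 drops to a single bond. The linking nitrogen stays bonded to both carbons, so C8, that nitrogen and C6 close a three-membered ring in the product. N7 keeps its amino group and O9 keeps its own, and the two are now joined to each other.

At the saddle point, the reacting atoms C6, C8, N7 and O9 form a ring of four atoms. That saddle point and the minima on both sides were optimised at B3LYP-D3(BJ)/def2-SVP in the gas phase; the other levels discussed here are single points on those optimised structures. The discussion is confined to energies, and the order in which the bonds change is left aside. Two questions stand open. How high is the barrier to this rearrangement, and how far does the number differ from level to level?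

Throughout, energies are given in electronic energy at B3LYP-D3(BJ)/def2-SVP in the gas phase, unless something else is named, and a barrier is counted from the minimum at the reactant end of the path. For the optimised structures, the calculation finds a barrier in electronic energy above the minimum at the reactant end of the path at B3LYP-D3(BJ)/def2-SVP in the gas phase that comes to 95.0 kcal/mol. A single point on those structures returns a barrier in electronic energy above the minimum at the reactant end of the path at B3LYP/def2-SVP//B3LYP-D3(BJ)/def2-SVP in the gas phase that comes to 95.8 kcal/mol. The second single point, which changes both functional and basis set, yields a barrier in electronic energy above the minimum at the reactant end of the path at ωB97M-V/def2-TZVP//B3LYP-D3(BJ)/def2-SVP in the gas phase that comes to 99.5 kcal/mol.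

The two ends of the path can be set against each other in the same way. Here the calculation places a reaction energy in electronic energy between the minima at the two ends of the path at B3LYP-D3(BJ)/def2-SVP in the gas phase that comes to 76.9 kcal/mol. The first single point gives a reaction energy in electronic energy between the minima at the two ends of the path at B3LYP/def2-SVP//B3LYP-D3(BJ)/def2-SVP in the gas phase that comes to 77.4 kcal/mol. The second gives a reaction energy in electronic energy between the minima at the two ends of the path at ωB97M-V/def2-TZVP//B3LYP-D3(BJ)/def2-SVP in the gas phase that comes to 72.6 kcal/mol.

What remains is the size of the shifts, for these levels and this one saddle point. The dispersion term comes up for inspection on its own: at B3LYP-D3(BJ)/def2-SVP, in electronic energy, the D3(BJ) dispersion term moves the barrier, counted from the minimum at the reactant end of the path, by 0.7 kcal/mol, which counts as about the same. For the remaining pair of levels, in electronic energy in the gas phase, the change from B3LYP-D3(BJ)/def2-SVP to ωB97M-V/def2-TZVP//B3LYP-D3(BJ)/def2-SVP raises the barrier, counted from the minimum at the reactant end of the path, by 4.4 kcal/mol.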